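What can be trusted before any calculation? Only what is drawn. In the azide `Fc1ccc([N:7]=[N+:9]=[N-:8])cc1` the fluorophenyl ring sits on N7, N9 stands in the middle of the chain and N8 is the terminal nitrogen. In the alkyne `c1coc([C:5]#[CH:4])c1` the furan ring sits on C5, while C4 carries one hydrogen. Two bonds must form, and the two ends of the azide can meet the two alkyne carbons in two ways.

One path is drawn as `Fc1ccc([N:7]=[N+:9]=[N-:8])cc1.c1coc([C:5]#[CH:4])c1>>Fc1ccc(-[n:7]2[n:9][n:8][c:5](-c3ccco3)[cH:4]2)cc1`. Here N7-C4 forms and N8-C5 forms, with the substituted carbon bonded to the terminal nitrogen, and the two rings stand apart in the new ring. The rival path is drawn as `Fc1ccc([N:7]=[N+:9]=[N-:8])cc1.c1coc([C:5]#[CH:4])c1>>Fc1ccc(-[n:7]2[n:9][n:8][cH:4][c:5]2-c2ccco2)cc1`. There N7-C5 forms and N8-C4 forms, with the substituted carbon bonded to the substituted nitrogen, and the two rings stand on neighbouring atoms.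

What could anyone say from these drawings alone? The forecaster reasoned that the furan group would act as a donor and place the alkyne's largest occupied-orbital weight on C4. It expected the azide to accept at N8. The forecaster reasoned that this match would favour the path that bonds N8 to C4. The forecaster thought that neighbouring rings on N7 and C5 would exact a price on that same path. The forecaster judged that the two preferences would roughly cancel and that the two barriers would come out about the same.

Here the level is ωB97M-V/def2-TZVP//B3LYP-D3(BJ)/def2-SVP in the gas phase, energies are told in electronic energy and a barrier is measured from the separated molecules, save where something else is named. On the two barriers, the blind forecast that the two barriers would come out about the same holds: the barrier in electronic energy above the separated molecules at ωB97M-V/def2-TZVP//B3LYP-D3(BJ)/def2-SVP in the gas phase on the substituted carbon at substituted nitrogen path, 18.8 kcal/mol, and that on the substituted carbon at terminal nitrogen path, 18.7 kcal/mol, are about the same.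

How wide is the gap between them? The barrier in electronic energy above the separated molecules at ωB97M-V/def2-TZVP//B3LYP-D3(BJ)/def2-SVP in the gas phase of the substituted carbon at terminal nitrogen path and that of the substituted carbon at substituted nitrogen path lie 0.1 kcal/mol apart, which counts as about the same. Can either path be named on these numbers? The substituted carbon at terminal nitrogen path and the substituted carbon at substituted nitrogen path lie too close to name a winner.

Do two barriers this close also mean two alike saddle points? That has to be checked, and the terms need fixing beforehand: by bond order is meant the Wiberg bond order in the IAO basis, by charge the IAO charge, at B3LYP-D3(BJ)/def2-SVP. Where on the path do the saddle points stand? The transition state is early in both paths. The two paths are about the same in the mean share of their change in bond order that the two forming bonds have made and the charge on N8, all at the transition state.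

What is left to tell them apart? A sceptic asks next whether the two new bonds advance evenly on each path. The synchronicity at the transition state of the substituted carbon at substituted nitrogen path, 0.78, is smaller than that at the transition state of the substituted carbon at terminal nitrogen path, 0.98. For the path with the substituted carbon at the terminal nitrogen, the answer can be put in bond terms: at the transition state of the substituted carbon at terminal nitrogen path, N7-C4 and N8-C5 are about equally far along.

And where do the charges stand on the atoms that pair up differently? The optimised saddle point of that path carries a charge of -0.17 e on N7 at the transition state of the substituted carbon at terminal nitrogen path, a charge of -0.18 e on C4 and a charge of -0.06 e on C5. Its rival carries a charge of -0.19 e on N7 at the transition state of the substituted carbon at substituted nitrogen path, a charge of -0.01 e on C5 and a charge of -0.18 e on C4.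

Do the two products differ as well? In the calculation, the reaction energy in electronic energy between the separate, relaxed molecules of the two sides at ωB97M-V/def2-TZVP//B3LYP-D3(BJ)/def2-SVP in the gas phase on the substituted carbon at terminal nitrogen path, -73.9 kcal/mol, is lower than that on the substituted carbon at substituted nitrogen path, -71.8 kcal/mol.

One check remains: how do the two barriers look at the other level of the calculation? The barrier in electronic energy above the separated molecules at B3LYP-D3(BJ)/def2-SVP in the gas phase on the substituted carbon at substituted nitrogen path, 12.4 kcal/mol, and that on the substituted carbon at terminal nitrogen path, 13.2 kcal/mol, are about the same.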